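`C/[CH:7]=[CH:4]/[CH-:9][N+:6]#[C:2]C(F)(F)F`

How close do C7 and C2 stand at the top of the climb that closes this ring?

The step as drawn is `C/[CH:7]=[CH:4]/[CH-:9][N+:6]#[C:2]C(F)(F)F>>C[C@H:7]1[CH:4]=[CH:9][N:6]=[C:2]1C(F)(F)F`. As drawn, from left to right, this step is a 1,5-electrocyclisation of a C-vinyl nitrile ylide.

The open chain runs C7, C4, C9, N6, C2. A methyl group sits on C7 and a trifluoromethyl group on C2, so both ends of the chain carry a substituent. The formal charges stand on C9, which is negative, and on N6, which is positive, while the product carries none. C7 and C2 join, so a ring of five atoms closes and C7 becomes a stereocentre. One bond forms, C2-C7, and none breaks. In the drawing, C4-C7 drops to a single bond, C9-C4 rises to a double bond and C2-N6 drops from a triple to a double bond.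

Where, then, does the saddle point place the two closing carbons? The optimised structure has a C2-C7 distance of 2.44 Å at the transition state. The closed ring has a C2-C7 distance of 1.51 Å at the product end of the path.

How much of the new bond exists at that point, and what has happened along the chain? Here, by bond order is meant the Wiberg bond order in the IAO basis, by charge the IAO charge, at B3LYP-D3(BJ)/def2-SVP. The new link shows a bond order of 0.29 for C2-C7 at the transition state, and C2-C7 has made 24% of its change in bond order. Along the chain, the calculation finds a bond order of 1.32 for C9-C4 and a bond order of 1.56 for C4-C7. And C9-N6, drawn single on both sides? It stands at a bond order of 1.43 for C9-N6. So where on the way to the ring does this structure lie? The transition state is early.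

Does charge shift on the closing carbons by this point? One end of the new bond has a charge of -0.11 e on C2 at the reactant end of the path and a charge of -0.05 e on C2 at the transition state. The other end has a charge of -0.10 e on C7 at the reactant end of the path and a charge of -0.11 e on C7 at the transition state.

Does the path pause at an intermediate on its way to the ring? The path has a single stage.

How high is the climb, and where does the step end? For the energies, the level is ωB97M-V/def2-TZVP//B3LYP-D3(BJ)/def2-SVP in the gas phase, the energies are given in electronic energy and a barrier is counted from the minimum at the reactant end of the path, unless something else is named. The closure costs an 11.2 kcal/mol barrier in electronic energy above the minimum at the reactant end of the path at ωB97M-V/def2-TZVP//B3LYP-D3(BJ)/def2-SVP in the gas phase. The step ends with a reaction energy that comes to -47.9 kcal/mol in electronic energy between the minima at the two ends of the path at ωB97M-V/def2-TZVP//B3LYP-D3(BJ)/def2-SVP in the gas phase.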